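Let us start with what the drawing gives us. The reactant `O=c1[nH][n:4][cH:2][nH]1` is a five-membered ring with one carbonyl carbon, three ring nitrogens and one ring carbon that bears a hydrogen. That carbon is C2, and H2 is its hydrogen. On one side of C2 sits N4, a ring nitrogen with no hydrogen of its own. On the other side sits a nitrogen that does carry a hydrogen and that is also joined to the carbonyl carbon. N4 in turn is bonded to the third nitrogen, which carries a hydrogen too and closes the ring at the carbonyl carbon.

Two bonds change. C2-H2 breaks, and N4-H2 forms. C2 and N4 are direct neighbours, so the reacting atoms C2, N4 and H2 make a ring of three atoms at the transition state. The product `O=c1[nH][nH:4][c-:2][nH+]1` is drawn with a formal negative charge on C2 and a formal positive charge on the other nitrogen next to C2.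

What would we expect from the drawings alone? The forecaster reasoned that a hydrogen crossing a single ring bond through a tight three-centre arrangement should cost a great deal of energy. It reasoned that the product, with a lone pair on carbon and a positive charge on nitrogen, should lie above the reactant in energy, and that the two nitrogens flanking C2 would compensate only in part. The forecaster concluded that the transition state would therefore be late. It expected the loss of the bond at carbon to run ahead of the making of the bond at nitrogen. The forecaster pictured all of this as one continuous motion, with no intermediate plateau expected.

Now we walk the path, and we need our conventions on the board: the level is B3LYP-D3(BJ)/def2-SVP in the gas phase and the energies are given in electronic energy, unless something else is named; a barrier is counted from the minimum at the reactant end of the path. Also, bond orders are Wiberg bond orders in the IAO basis and charges are IAO charges.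

We look at H2 on the reactant side of the stretch and ask where it stands between its two partners: at 28% of the stretch of the path in which the bonds change the electronic energy at B3LYP-D3(BJ)/def2-SVP in the gas phase is 60.1 kcal/mol above the minimum at the reactant end of the path, with N4-H2 at 1.46 Å (bond order 0.18), C2-H2 at 1.21 Å (0.71).

Next we ask where the top lies. The calculation gives a barrier of 68.4 kcal/mol in electronic energy above the minimum at the reactant end of the path at B3LYP-D3(BJ)/def2-SVP in the gas phase. On the same geometries the second level gives a barrier of 66.0 kcal/mol in electronic energy above the minimum at the reactant end of the path at ωB97M-V/def2-TZVP//B3LYP-D3(BJ)/def2-SVP in the gas phase. On the height, the blind forecast of 62.0 kcal/mol for the barrier in electronic energy above the minimum at the reactant end of the path at B3LYP-D3(BJ)/def2-SVP in the gas phase came out 6.4 kcal/mol too low.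

Where on the stretch does that top come? On the position, the blind forecast that the transition state would be late does not hold: judged by how far the bond changes have come, the transition state is central.

Then we go over to the product side and look at H2 again, now close to the end of the stretch: at 93% of the stretch of the path in which the bonds change the electronic energy at B3LYP-D3(BJ)/def2-SVP in the gas phase is 50.6 kcal/mol above the minimum at the reactant end of the path, with N4-H2 at 1.05 Å (bond order 0.82), C2-H2 at 1.71 Å (0.06).

Is there any pause on the way across? On the shape of the path, the blind forecast that the path would run in one stage holds: the path has a single stage.

That leaves the question of the sequence of the two bond changes. For the bond at nitrogen, the calculation says that N4-H2 reaches half of its change at 51% of the stretch of the path in which the bonds change. For the bond at carbon, C2-H2 reaches half of its change at 48% of that stretch. On the sequence, the blind forecast that C2-H2 would change before N4-H2 along the path stays open: the calculation does not settle it.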